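`C[S@:9](=[O:8])[C:4](C)(CC1CCC1)[CH3:2]`

As drawn, C4 carries four groups: the sulfur S9, the methyl carbon C2 with its hydrogen H2, a second methyl group and a cyclobutylmethyl group, while S9 also carries O8 and a further methyl group: `C[S@:9](=[O:8])[C:4](C)(CC1CCC1)[CH3:2]>>C[S:9][OH:8].C[C:4](CC1CCC1)=[CH2:2]`. As drawn, from left to right, this step is a sulfoxide syn elimination. The left side is a single molecule, `C[S@:9](=[O:8])[C:4](C)([CH3:2])CC1CCC1`, a sulfoxide whose sulfur is drawn with a defined configuration. The right side holds two molecules. The first, `C[S:9][OH:8]`, is methanesulfenic acid, in which S9 has two neighbours, a methyl group and the hydroxy oxygen O8. The second, `[CH2:2]=[C:4](C)CC1CCC1`, is an alkene with C2 as its methylene end, and its C4 bears a methyl group and the cyclobutylmethyl group. H2 passes from C2 to O8: the H2-C2 bond breaks, and H2-O8 is the new bond on the product side. The C4-S9 bond also breaks, which separates the sulfur fragment from the carbon skeleton. C2-C4 rises to a double bond. The sulfur-oxygen bond is drawn double in the sulfoxide and single in the acid. C2 bears three hydrogens in the reactant and two in the alkene. All energies are electronic energies in the gas phase; the geometries come from B3LYP-D3(BJ)/def2-SVP and stay the same at both levels; reaction energies are differences between the separate, relaxed molecules of the two sides. For this step the calculation gives a reaction energy of 16.9 kcal/mol at M06-2X/def2-TZVP and of 18.4 kcal/mol at ωB97M-V/def2-TZVP: the reaction energy shifts by +1.5 kcal/mol. Among the 121 steps counted for this class, the same change of level shifts the reaction energy by +1.9 kcal/mol in the median, by +1.5 kcal/mol to +2.4 kcal/mol in eight of ten; this step, one of those counted, lies at the lower end of that span. With a further step of this class in hand, the reaction energy at ωB97M-V/def2-TZVP is estimated as the one at M06-2X/def2-TZVP plus 1.9 kcal/mol; 0.5 kcal/mol is the margin, as far as that span reaches from the median; the margin is on the shift between the two levels alone, not on how accurate either level is. This step by the rule: 16.9 kcal/mol plus 1.9 kcal/mol comes to 18.8 kcal/mol, where ωB97M-V/def2-TZVP gives 18.4 kcal/mol; the two values lie 0.4 kcal/mol apart, inside the margin; without the median shift the two values lie 1.5 kcal/mol apart.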